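Student: If a paper quotes one barrier for this rearrangement, how high is that barrier at other levels of theory?

Tutor: Begin with the ring of atoms in which the bonds change. Written out with its labels, the step is `CCC(=O)/[CH:9]=[CH:1]/[O:2][CH2:3][CH:7]=[CH2:5]>>CCC(=O)[C@H:9]([CH2:5][CH:7]=[CH2:3])[CH:1]=[O:2]`. In the reactant `CCC(=O)/[CH:9]=[CH:1]/[O:2][CH2:3][CH:7]=[CH2:5]` the six atoms C9, C1, O2, C3, C7 and C5 lie along one chain. C9 is the carbon next to the ketone group, and C5 is the methylene end of the allyl group. At the saddle point these six reacting atoms make up a ring of six, and the calculation finds it in a chair shape, with the ketone's carbonyl group s-cis to the reacting C9-C1 double bond.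

Now read the changes off the drawn structures. C9-C5 forms. O2-C3 breaks. C1-O2 rises to a double bond, which gives the aldehyde group of the product. C3-C7 rises to a double bond as well. C9-C1 drops to a single bond, and C7-C5 drops to a single bond. One bond forms and one bond breaks, and the product is `C=CC[C@H](C=O)C(=O)CC`.

The saddle point and the minima on both sides were optimised at B3LYP-D3(BJ)/def2-SVP. Every other level is a single point on those same structures. Before any energy we need a convention: barriers are counted from the reactant at its lowest located minimum; unless something else is named they are given in electronic energy, in the gas phase, at B3LYP-D3(BJ)/def2-SVP.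

Two things are open. What barrier does each of the other levels give for this saddle point? By how much, and which way, does each stand apart from the level of the geometries?

Take the barriers in the order of the names, the basis sets under one functional and then the other functionals: with the saddle point and the minima on both sides kept as optimised at B3LYP-D3(BJ)/def2-SVP, the barrier in electronic energy above the reactant at its lowest located minimum in the gas phase comes to 30.7 kcal/mol at B3LYP-D3(BJ)/def2-SVP, 28.1 kcal/mol at B3LYP-D3(BJ)/6-31G(d), 28.2 kcal/mol at B3LYP-D3(BJ)/def2-TZVP, 34.0 kcal/mol at PBE0-D3(BJ)/def2-SVP and 33.9 kcal/mol at ωB97X-D/6-311+G(d,p).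

Next the reaction energies, in the same order. The level of the geometries yields a reaction energy in electronic energy between the separate, relaxed molecules of the two sides at B3LYP-D3(BJ)/def2-SVP in the gas phase that comes to -10.3 kcal/mol. The first single point has a reaction energy in electronic energy between the separate, relaxed molecules of the two sides at B3LYP-D3(BJ)/6-31G(d)//B3LYP-D3(BJ)/def2-SVP in the gas phase that comes to -11.0 kcal/mol. The second has a reaction energy in electronic energy between the separate, relaxed molecules of the two sides at B3LYP-D3(BJ)/def2-TZVP//B3LYP-D3(BJ)/def2-SVP in the gas phase that comes to -10.5 kcal/mol. Then comes a reaction energy in electronic energy between the separate, relaxed molecules of the two sides at PBE0-D3(BJ)/def2-SVP//B3LYP-D3(BJ)/def2-SVP in the gas phase that comes to -11.4 kcal/mol. The list closes with a reaction energy in electronic energy between the separate, relaxed molecules of the two sides at ωB97X-D/6-311+G(d,p)//B3LYP-D3(BJ)/def2-SVP in the gas phase that comes to -13.6 kcal/mol.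

Now your real question, the shifts of the barrier. Set against B3LYP-D3(BJ)/def2-SVP, B3LYP-D3(BJ)/6-31G(d)//B3LYP-D3(BJ)/def2-SVP lowers the barrier, counted from the reactant at its lowest located minimum, by 2.6 kcal/mol, both in electronic energy in the gas phase. Set against B3LYP-D3(BJ)/def2-SVP, B3LYP-D3(BJ)/def2-TZVP//B3LYP-D3(BJ)/def2-SVP lowers the barrier, counted from the reactant at its lowest located minimum, by 2.6 kcal/mol, both in electronic energy in the gas phase. Set against B3LYP-D3(BJ)/def2-SVP, PBE0-D3(BJ)/def2-SVP//B3LYP-D3(BJ)/def2-SVP raises the barrier, counted from the reactant at its lowest located minimum, by 3.3 kcal/mol, both in electronic energy in the gas phase. Set against B3LYP-D3(BJ)/def2-SVP, ωB97X-D/6-311+G(d,p)//B3LYP-D3(BJ)/def2-SVP raises the barrier, counted from the reactant at its lowest located minimum, by 3.1 kcal/mol, both in electronic energy in the gas phase.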